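Question: how does `C[C@@H]1[CH2:9][C@@H:8]1[C@@H:4](C)[OH:7]` break up into `CC=O`, `CC1C=C1` and `[H][H]`, where along the path does the transition state lie, and what does the step cost?

The reactant is a cyclopropane with two substituents. One ring carbon bears a methyl group. The ring carbon C8 bears the carbinol carbon C4, which in turn holds a methyl group and the hydroxyl oxygen O7 with its hydrogen H7. Between the two substituted ring carbons stands the methylene carbon C9, and H9 is one of its hydrogens. The labels are those of `C[C@@H]1[CH2:9][C@@H:8]1[C@@H:4](C)[OH:7]`. Three bonds break as drawn: C9-H9, C4-C8 and O7-H7. One bond, H7-H9, forms. C4-O7 rises to a double bond in the aldehyde, and C8-C9 rises to a double bond in the three-membered ring of the second product. The reacting atoms H7, O7, C4, C8, C9 and H9 make up a ring of six atoms at the transition state.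

What would one expect from the structures alone? The forecaster reasoned that two hydrogens are awkward partners for a cyclic transfer of this kind. The forecaster argued that the unsaturated three-membered ring would be costlier than the saturated one, so that the step should be strongly uphill. From this it expected a high barrier and a late transition state close to the products. On the sequence, the forecaster thought that cleavage of C4-C8 would push electron density into the ring and weaken C9-H9. It therefore expected C9-H9 to change before H7-H9. The forecaster pictured a path in two stages, with the heavy-atom reorganization expected first and the hydrogen shuffle expected second.

Two conventions are needed to follow the path: barriers are counted from the minimum at the reactant end of the path; unless something else is named they are given in electronic energy, in the gas phase, at B3LYP-D3(BJ)/def2-SVP, and charges are IAO charges and bond orders are Wiberg bond orders in the IAO basis.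

The place to look at is the top of the path, where all four bonds to or between the moving atoms can be inspected at once: at 58% of the stretch of the path in which the bonds change the electronic energy at B3LYP-D3(BJ)/def2-SVP in the gas phase is 97.8 kcal/mol above the minimum at the reactant end of the path, with H7-H9 at 0.86 Å (bond order 0.66), C9-H9 at 1.69 Å (0.23), C4-C8 at 2.24 Å (0.30), O7-H7 at 1.52 Å (0.22). For the cost of the step the calculation gives a barrier of 97.8 kcal/mol in electronic energy above the minimum at the reactant end of the path at B3LYP-D3(BJ)/def2-SVP in the gas phase. On the same geometries the calculation also gives a barrier of 106.2 kcal/mol in electronic energy above the minimum at the reactant end of the path at ωB97M-V/def2-TZVP//B3LYP-D3(BJ)/def2-SVP in the gas phase. On the height: the blind forecast of 70.0 kcal/mol for the barrier in electronic energy above the minimum at the reactant end of the path at B3LYP-D3(BJ)/def2-SVP in the gas phase came out 27.8 kcal/mol too low. On the location of the saddle point: the blind forecast that the transition state would be late holds: judged by how far the bond changes have come, the transition state is late.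

Next comes the question of sequence. For the two bonds that release the hydrogens, the calculation finds that along the path C9-H9 and O7-H7 change together. On the sequence that was forecast: the blind forecast that C9-H9 would change before H7-H9 along the path has the numbers leaning for it: the bond orders at the transition state put C9-H9 ahead, though the lead is not large enough on every measure for a firm call. On the form of the path: the forecast that the path would run in two stages does not hold: the path has a single stage.

What remains is the product end, where the thing to check is the state of the new hydrogen molecule, the distance between the two carbon fragments, and the energy that is left: at 99% of the stretch of the path in which the bonds change the electronic energy at B3LYP-D3(BJ)/def2-SVP in the gas phase is 87.3 kcal/mol above the minimum at the reactant end of the path, with H7-H9 at 0.77 Å (bond order 0.92), C9-H9 at 2.21 Å (0.03), C4-C8 at 2.42 Å (0.08), O7-H7 at 1.86 Å (0.05).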